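Let us start with what is on the board. The diazo partner is `C[Si](C)(C)[CH:7]=[N+:6]=[N-:8]`: C7 carries one hydrogen and the trimethylsilyl group, it is joined to N6, and N8 stands at the far end of the chain. The other partner is `C[C:5]1=[CH:3]C(=O)OC1=O`, a five-membered anhydride ring. Its double bond runs between C3 and C5. C5 bears a methyl group, C3 bears a hydrogen, and each of the two is joined to a ring carbonyl carbon.

The fork lies in how we lay the three-atom chain across that double bond. One way joins C7 to C3 and N8 to C5, as in `C[Si](C)(C)[CH:7]=[N+:6]=[N-:8].C[C:5]1=[CH:3]C(=O)OC1=O>>C[Si](C)(C)[C@@H:7]1[N:6]=[N:8][C@:5]2(C)C(=O)OC(=O)[C@H:3]12`; path 3 and path 4 go like this. The other way joins C7 to C5 and N8 to C3, as in `C[Si](C)(C)[CH:7]=[N+:6]=[N-:8].C[C:5]1=[CH:3]C(=O)OC1=O>>C[Si](C)(C)[C@H:7]1[N:6]=[N:8][C@@H:3]2C(=O)OC(=O)[C@:5]12C`; path 1 and path 2 go like this. On every path C3-C5 drops to a single bond, C7-N6 drops to a single bond, and the reacting atoms form a ring of five atoms at the transition state. Inside each pair the bonds are the same and the configuration of the product differs. Path 4 ends at `C[C@]12N=N[C@@H]([Si](C)(C)C)[C@H]1C(=O)OC2=O` and path 3 at `C[C@@]12N=N[C@@H]([Si](C)(C)C)[C@@H]1C(=O)OC2=O`. Path 2 ends at `C[C@]12C(=O)OC(=O)[C@H]1N=N[C@@H]2[Si](C)(C)C` and path 1 at `C[C@]12C(=O)OC(=O)[C@H]1N=N[C@H]2[Si](C)(C)C`.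

From the structures alone, the forecaster reasoned that C7 would be the nucleophilic end of the dipole and would seek the more electrophilic alkene carbon. It thought that the methyl group would donate electron density into C5 and shield it, though the first of these is probably mistaken, since a methyl group pushes π density mainly to the far carbon, here C3. The forecaster expected that path 3 and path 4 would have lower barriers than path 1 and path 2, because C7 should go to C3 and N8 to C5. Within each pair the side taken by the silyl group should decide. The forecaster thought that path 3 would keep that group opposite the anhydride ring and that path 4 would set it beside the two carbonyl groups. It argued that path 2 would keep the group opposite the ring and that path 1 would have it on the ring's side and pressed against the methyl on C5 as well, but that last point is mistaken: it is path 2 that sets the group on the same side as that methyl. The forecaster judged that the penalty for the orientation of the chain would outweigh the penalty for the side. The barriers should then rise from path 3 through path 4 and path 2 to path 1.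

What follows is electronic energy at ωB97M-V/def2-TZVP on geometries from B3LYP-D3(BJ)/def2-SVP in the gas phase wherever nothing else is named, with each barrier counted from the separated molecules. As to the sequence of the four barriers, the blind forecast that the barriers would rise in the order path 3, path 4, path 2 and path 1 does not hold: in rising order of the barrier in electronic energy above the separated molecules at ωB97M-V/def2-TZVP//B3LYP-D3(BJ)/def2-SVP in the gas phase: path 3, 10.5 kcal/mol, and path 4, 10.6 kcal/mol, and path 1, 11.5 kcal/mol, about the same; path 2, 14.4 kcal/mol.

Take the two paths that share C7-C3. The barrier in electronic energy above the separated molecules at ωB97M-V/def2-TZVP//B3LYP-D3(BJ)/def2-SVP in the gas phase of path 3 and that of path 4 lie 0.1 kcal/mol apart, which counts as about the same. Path 3 and path 4 lie too close to name a winner. Path 1 now comes beside path 3: the barrier in electronic energy above the separated molecules at ωB97M-V/def2-TZVP//B3LYP-D3(BJ)/def2-SVP in the gas phase of path 3 and that of path 1 lie 0.9 kcal/mol apart, which counts as about the same. Path 2 takes its place there too: the barrier in electronic energy above the separated molecules at ωB97M-V/def2-TZVP//B3LYP-D3(BJ)/def2-SVP in the gas phase of path 3 lies 3.9 kcal/mol below that of path 2.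

Now the transition states themselves, and for these the charges are IAO charges and the bond orders are of Wiberg's kind, in the IAO basis, at B3LYP-D3(BJ)/def2-SVP.

The transition state of path 4 is early. There C7-C3 has covered 44% of the way to its product bond order at the transition state of path 4, and N8-C5 has covered 32% of the way to its product bond order. Along the diazo chain we find a charge of -0.37 e on C7 and a charge of -0.08 e on N8. On the other partner we find a charge of -0.21 e on C3 and a charge of -0.07 e on C5.

We move on to path 2. The transition state of path 2 is early. There C7-C5 has covered 46% of the way to its product bond order at the transition state of path 2, and N8-C3 has covered 34% of the way to its product bond order. Along the diazo chain we find a charge of -0.37 e on C7 and a charge of -0.06 e on N8. On the other partner we find a charge of -0.04 e on C5 and a charge of -0.25 e on C3.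

Path 1 is next. The transition state of path 1 is central. There C7-C5 has covered 47% of the way to its product bond order at the transition state of path 1, and N8-C3 has covered 34% of the way to its product bond order. The diazo chain has a charge of -0.37 e on C7 and a charge of -0.06 e on N8. The other partner has a charge of -0.04 e on C5 and a charge of -0.25 e on C3.

That leaves path 3. The transition state of path 3 is early. There C7-C3 has covered 44% of the way to its product bond order at the transition state of path 3, and N8-C5 has covered 32% of the way to its product bond order. The diazo chain has a charge of -0.37 e on C7 and a charge of -0.08 e on N8. The other partner has a charge of -0.21 e on C3 and a charge of -0.07 e on C5.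

Now the products. In rising order of the reaction energy in electronic energy between the separate, relaxed molecules of the two sides at ωB97M-V/def2-TZVP//B3LYP-D3(BJ)/def2-SVP in the gas phase: path 3, -28.9 kcal/mol, and path 4, -28.2 kcal/mol, about the same; path 1, -26.1 kcal/mol; path 2, -24.9 kcal/mol.

To finish, we go back to the barriers, this time on the geometries' own level. Path 4 has a barrier of 4.9 kcal/mol in electronic energy above the separated molecules at B3LYP-D3(BJ)/def2-SVP in the gas phase on path 4. Path 2 has a barrier of 9.9 kcal/mol in electronic energy above the separated molecules at B3LYP-D3(BJ)/def2-SVP in the gas phase on path 2. Path 1 has a barrier of 6.0 kcal/mol in electronic energy above the separated molecules at B3LYP-D3(BJ)/def2-SVP in the gas phase on path 1. Path 3 has a barrier of 5.9 kcal/mol in electronic energy above the separated molecules at B3LYP-D3(BJ)/def2-SVP in the gas phase on path 3.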